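Start with what sits on the reacting atoms. In `Clc1ccc([C:8]#[N+:9][S-:6])cc1` a chlorophenyl ring sits on C8, N9 stands next to it, and S6 is the bare end of the chain, with a formal positive charge on N9 and a formal negative charge on S6. In `c1csc([CH:3]=[CH2:4])n1` a thiazole ring sits on C3, and C4 is a bare methylene end. The whole step as drawn is `Clc1ccc([C:8]#[N+:9][S-:6])cc1.c1csc([CH:3]=[CH2:4])n1>>Clc1ccc([C:8]2=[N:9][S:6][CH2:4][C@H:3]2c2nccs2)cc1`.

The step drawn here, read from left to right, is a 1,3-dipolar cycloaddition of a nitrile sulfide to an alkene.

C8-C3 forms and S6-C4 forms. C3-C4 drops to a single bond, and C8-N9 goes from triple as drawn to double as drawn. The product carries a five-membered ring of sulfur, nitrogen and three carbons.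

How hard should this be? The forecaster reasoned that the dipole was high in energy and weakly bound. It expected only mild help from the chlorophenyl group through conjugation. The forecaster thought that the thiazole ring would polarize the alkene and lower the energy of its pi orbital. The forecaster reasoned that both effects would ease the climb.

For the energy released, the forecaster reasoned that the step would trade one carbon-carbon pi bond and part of the carbon-nitrogen triple bond for two new single bonds. It thought that relief from the charge separation of the dipole would add to the gain. Weaker sulfur bonds and lost conjugation to the thiazole should hold that gain back.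

One saddle point can carry several honest barriers, so I want to know which one I am being handed. To begin, unless something else is named, an energy here is an electronic energy at ωB97M-V/def2-TZVP on geometries from B3LYP-D3(BJ)/def2-SVP in the gas phase, and a barrier is counted from the separated molecules.

On that footing the calculation finds a 5.3 kcal/mol barrier in electronic energy above the separated molecules at ωB97M-V/def2-TZVP//B3LYP-D3(BJ)/def2-SVP in the gas phase.

The blind forecast of 9.0 kcal/mol for the barrier in electronic energy above the separated molecules at ωB97M-V/def2-TZVP//B3LYP-D3(BJ)/def2-SVP in the gas phase was 3.7 kcal/mol too high.

Next in line stands a 6.3 kcal/mol barrier in electronic energy with zero-point energy above the separated molecules at ωB97M-V/def2-TZVP//B3LYP-D3(BJ)/def2-SVP in the gas phase.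

The enthalpy of activation is the heat content of the saddle point minus that of the starting molecules, with zero-point and thermal motion counted in. For this step that means a 5.8 kcal/mol barrier in enthalpy above the separated molecules at ωB97M-V/def2-TZVP//B3LYP-D3(BJ)/def2-SVP in the gas phase.

Free energy enters with a 19.2 kcal/mol barrier in free energy (harmonic, 1 atm) above the separated molecules at ωB97M-V/def2-TZVP//B3LYP-D3(BJ)/def2-SVP in the gas phase. Swapping the treatment of the low modes gives a 20.1 kcal/mol barrier in free energy (low modes after Grimme, 1 atm) above the separated molecules at ωB97M-V/def2-TZVP//B3LYP-D3(BJ)/def2-SVP in the gas phase. Going back to harmonic modes and changing the standard state gives a 17.3 kcal/mol barrier in free energy (harmonic, 1 M) above the separated molecules at ωB97M-V/def2-TZVP//B3LYP-D3(BJ)/def2-SVP in the gas phase. Both changes at once give an 18.3 kcal/mol barrier in free energy (low modes after Grimme, 1 M) above the separated molecules at ωB97M-V/def2-TZVP//B3LYP-D3(BJ)/def2-SVP in the gas phase.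

The starting point is a choice too. A second start carries a 13.0 kcal/mol barrier in electronic energy above the complex of the two partners at ωB97M-V/def2-TZVP//B3LYP-D3(BJ)/def2-SVP in the gas phase. In free energy the same start carries a 14.6 kcal/mol barrier in free energy (low modes after Grimme, 1 M) above the complex of the two partners at ωB97M-V/def2-TZVP//B3LYP-D3(BJ)/def2-SVP in the gas phase. Counted from the complex of the two partners the barrier in electronic energy at B3LYP-D3(BJ)/def2-SVP in the gas phase is 10.7 kcal/mol higher than counted from the separated molecules. The depth of the complex is no sharp number here: in a double-zeta basis close partners borrow each other's basis functions, and that lowers both the complex and the transition state by a few kcal/mol against the separated molecules.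

That leaves where the step leads. The step has a reaction energy in electronic energy between the separate, relaxed molecules of the two sides at ωB97M-V/def2-TZVP//B3LYP-D3(BJ)/def2-SVP in the gas phase that comes to -51.6 kcal/mol. The blind forecast of -44.0 kcal/mol for the reaction energy in electronic energy between the separate, relaxed molecules of the two sides at ωB97M-V/def2-TZVP//B3LYP-D3(BJ)/def2-SVP in the gas phase was 7.6 kcal/mol too high. The path has a reaction energy in electronic energy between the minima at the two ends of the path at ωB97M-V/def2-TZVP//B3LYP-D3(BJ)/def2-SVP in the gas phase that comes to -43.9 kcal/mol. The smaller basis gives a reaction energy in electronic energy between the minima at the two ends of the path at B3LYP-D3(BJ)/def2-SVP in the gas phase that comes to -32.4 kcal/mol.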